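How far have the new bonds come by the time these two molecules reach the transition state, and how high is the climb to it?

Let us start from the drawing and read it slowly: `C/[CH:6]=[N+:2]1/CCC(=O)[N-:5]1.C/[CH:9]=[N:4]/C>>C[C@H:6]1[N:2]2CCC(=O)[N:5]2[C@@H:9](C)[N:4]1C`.

As drawn, from left to right, this step is a 1,3-dipolar cycloaddition of an azomethine imine to an imine.

Partner A is `C/[CH:6]=[N+:2]1/CCC(=O)[N-:5]1`, which bears N2, N5 and C6, and partner B is `C/[CH:9]=[N:4]/C`, which bears N4 and C9.

Look at partner A. It is a five-membered ring with a carbonyl group, and its two ring nitrogens are bonded to each other. N2 carries the positive formal charge, and N5, attached to the carbonyl carbon, carries the negative one. Outside the ring, C6 is double-bonded to N2 and bears a methyl group. Partner B is a small molecule: N4 and C9 are joined by a double bond, with a methyl group on each atom.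

Two bonds form: C6-N4 and N5-C9. The product holds a second five-membered ring, fused to the first along the bond between the two ring nitrogens. C6-N2 drops to a single bond, and N4-C9 drops to a single bond.

What is open? Which pairing of frontier orbitals lies closer? How long are the new bonds at the saddle point, and where does it lie on the path? The gap from the HOMO of partner B to the LUMO of partner A at B3LYP-D3(BJ)/def2-SVP, 5.3 eV, is smaller than the gap from the HOMO of partner A to the LUMO of partner B at B3LYP-D3(BJ)/def2-SVP, 6.0 eV.

Now the saddle point itself. The optimised structure has 1.96 Å for C6-N4 and 2.21 Å for N5-C9 at the transition state. Beside these, the calculation places C6-N4 at 1.47 Å at the product end of the path and N5-C9 at 1.45 Å.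

Lengths need a companion measure of bonding: by bond order is meant the Wiberg bond order in the IAO basis, by charge the IAO charge, at B3LYP-D3(BJ)/def2-SVP. The new bonds stand with a bond order of 0.45 for C6-N4 at the transition state and a bond order of 0.30 for N5-C9. The two bonds drawn double in the partners stand with a bond order of 1.32 for C6-N2 and a bond order of 1.52 for N4-C9. On average the two forming bonds stand at 38% of their change in bond order, and the saddle point is early. The path runs in one stage.

That leaves the cost, and here energies are given in free energy (harmonic, 1 atm) at ωB97M-V/def2-TZVP//B3LYP-D3(BJ)/def2-SVP in the gas phase and a barrier is counted from the complex of the two partners, unless something else is named. The climb comes out as a barrier of 23.7 kcal/mol above the complex of the two partners, in free energy (harmonic, 1 atm) at ωB97M-V/def2-TZVP//B3LYP-D3(BJ)/def2-SVP in the gas phase. The step ends with a reaction energy that comes to -14.3 kcal/mol between the minima at the two ends of the path, in free energy (harmonic, 1 atm) at ωB97M-V/def2-TZVP//B3LYP-D3(BJ)/def2-SVP in the gas phase.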